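`Cl[c:5]1o[cH:9][cH:3][cH:2]1.O=C[C:7](Cl)=[CH2:8]`

Six atoms carry the whole change in this cycloaddition: C5, C2, C3 and C9 of the chlorofuran `Clc1ccco1`, and C7 and C8 of the chloro-substituted enal `C=C(Cl)C=O`. At the saddle point these reacting atoms form a ring of six, in the exo arrangement and with the enal s-cis. The labelled equation is `Cl[c:5]1o[cH:9][cH:3][cH:2]1.O=C[C:7](Cl)=[CH2:8]>>O=C[C@@:7]1(Cl)[C@H:9]2O[C@:5](Cl)([CH:2]=[CH:3]2)[CH2:8]1`. Read from the drawn structures, C5-C8 forms and C9-C7 forms. C2-C3 rises to a double bond, while C5-C2, C3-C9 and C8-C7 each drop to a single bond. C5 bears a chlorine and becomes a bridgehead next to the ring oxygen; C7 bears both a chlorine and the formyl group and becomes a quaternary stereocentre. The product is the oxygen-bridged bicycle `O=C[C@]1(Cl)C[C@@]2(Cl)C=C[C@@H]1O2`.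

The saddle point and the minima on both sides were optimised at B3LYP-D3(BJ)/def2-SVP in the gas phase; every other level discussed here is a single point on those geometries. As to the convention, unless something else is named, an energy here is an electronic energy at B3LYP-D3(BJ)/def2-SVP in the gas phase, and a barrier is counted from the separated molecules.

What remains open is how the barrier of this one step depends on the level named beside it. What does leaving out the dispersion correction do to it, in the Pople basis set? What does the change of basis set alone do? What does a different functional with its own basis set do?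

The shifts come first, each counted from the level of the geometries. Set against B3LYP-D3(BJ)/def2-SVP, B3LYP/6-31G(d)//B3LYP-D3(BJ)/def2-SVP raises the barrier, counted from the separated molecules, by 8.9 kcal/mol, both in electronic energy in the gas phase. With the correction kept, set against B3LYP-D3(BJ)/def2-SVP, B3LYP-D3(BJ)/6-31G(d)//B3LYP-D3(BJ)/def2-SVP moves the barrier, counted from the separated molecules, by 0.6 kcal/mol, which counts as about the same, both in electronic energy in the gas phase. For the triple-zeta basis set, set against B3LYP-D3(BJ)/def2-SVP, B3LYP-D3(BJ)/def2-TZVP//B3LYP-D3(BJ)/def2-SVP raises the barrier, counted from the separated molecules, by 3.7 kcal/mol, both in electronic energy in the gas phase. Finally, set against B3LYP-D3(BJ)/def2-SVP, M06-2X/6-311+G(d,p)//B3LYP-D3(BJ)/def2-SVP raises the barrier, counted from the separated molecules, by 2.1 kcal/mol, both in electronic energy in the gas phase.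

The barriers themselves can then be set out in the same order of levels: on the geometries optimised at B3LYP-D3(BJ)/def2-SVP, the saddle point's and those of the minima on both sides, the barrier in electronic energy above the separated molecules in the gas phase comes to 12.3 kcal/mol at B3LYP-D3(BJ)/def2-SVP, 21.2 kcal/mol at B3LYP/6-31G(d), 11.7 kcal/mol at B3LYP-D3(BJ)/6-31G(d), 15.9 kcal/mol at B3LYP-D3(BJ)/def2-TZVP and 14.4 kcal/mol at M06-2X/6-311+G(d,p).

The reaction energies are a separate matter, taken here only at the two ends of the list. The calculation yields a reaction energy in electronic energy between the separate, relaxed molecules of the two sides at B3LYP-D3(BJ)/def2-SVP in the gas phase that comes to -11.8 kcal/mol. The last level of the series has a reaction energy in electronic energy between the separate, relaxed molecules of the two sides at M06-2X/6-311+G(d,p)//B3LYP-D3(BJ)/def2-SVP in the gas phase that comes to -16.5 kcal/mol.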